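A methoxy group and a chlorine atom are the two substituents that sit on or next to the reacting atoms in this case: `CO[C+]([CH:6]=[CH2:8])[C:2](Cl)=[CH2:9]>>COC1=[C:2](Cl)[CH2:9][CH2:8][CH+:6]1`. The step drawn here, read from left to right, is a 4 pi electrocyclic ring closure of a pentadienyl cation. The reactant is an open chain of five carbon atoms that carries a single positive charge. As drawn, that charge stands on the carbon in the middle of the chain, and this same carbon bears the methoxy group through its oxygen. To one side of it lies C6, a carbon with one hydrogen, joined by a double bond to C8, a methylene end. To the other side lies C2, which bears the chlorine atom and no hydrogen, joined by a double bond to C9, the other methylene end. The chlorine thus stands on a carbon inside the chain, directly bonded to the cationic carbon, while the chain ends C8 and C9 carry hydrogen alone. Three bonds between labelled atoms change. C8-C9 forms, joining the two methylene ends. C8-C6 drops to a single bond, and C2-C9 drops to a single bond. The product holds a ring of five carbon atoms, closed by that new bond, with C8 and C9 as neighbouring methylene groups. Its one double bond is drawn between the methoxy-bearing carbon and C2, which keeps the chlorine atom. The positive charge is now drawn on C6, which keeps its one hydrogen and stands next to the methoxy-bearing carbon. Counted from the reactant at its lowest located minimum: electronic energies, gas phase, geometries from B3LYP-D3(BJ)/def2-SVP throughout. From B3LYP-D3(BJ)/def2-SVP to B3LYP-D3(BJ)/def2-TZVP this step's barrier goes from 14.6 kcal/mol to 14.2 kcal/mol: by -0.4 kcal/mol. For that change the class's median is 0.0 kcal/mol over 188 steps computed alike; eight of ten lie between -0.8 kcal/mol and +0.4 kcal/mol; this step lies inside that span. A small median move, 0.0 kcal/mol: what counts on a next step of this class computed alike is the allowance, 0.8 kcal/mol around the barrier at B3LYP-D3(BJ)/def2-SVP with the median added: it held in eight of ten or more of these steps. This step's own sum, 14.6 kcal/mol, misses its barrier at B3LYP-D3(BJ)/def2-TZVP by 0.4 kcal/mol: within the allowance; without the median added the miss is 0.4 kcal/mol; this step is itself among the 188 steps counted.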